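What barrier, what lengths of the changing bonds and what kind of transition state belong to the step `C[Si](C)(C)O/[CH:3]=[CH:1]\[O:8][CH2:2]/[CH:6]=[CH:5]/C>>C[Si](C)(C)O[C@@H:3]([C@@H:5](C)[CH:6]=[CH2:2])[CH:1]=[O:8]`?

The forecaster pictured the six atoms C3, C1, O8, C2, C6 and C5 as one cyclic array. As drawn, the reactant has a silyloxy group on C3 and a methyl group on C5. C3 is double-bonded to C1, C1 is joined through O8 to C2, and C2 is joined to C6, which is double-bonded to C5. Across the step, the C3-C5 bond forms and the O8-C2 bond breaks. C1-O8 rises to a double bond and C2-C6 rises to a double bond. C3-C1 drops to a single bond and C6-C5 drops to a single bond.

As drawn, from left to right, this step is a Claisen-type [3,3]-sigmatropic rearrangement of an allyl vinyl or allyl aryl ether, sulfide or amine.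

The forecaster reasoned that the silyloxy group on C3 would push density into the vinyl ether part and would lower the barrier. It reasoned that the methyl group on C5 would add a small further lowering. The forecaster concluded that the barrier should sit beneath that of the parent case through both groups. The forecaster expected the transition state to be balanced between reactant and product, central in position. The breaking carbon-oxygen bond should be stretched beyond a single bond at the transition state, yet it should stay short of the forming carbon-carbon distance, since it would start shorter.

Now to the calculated path. Unless something else is named, barriers are counted from the minimum at the reactant end of the path and given in electronic energy, in the gas phase, at ωB97M-V/def2-TZVP//B3LYP-D3(BJ)/def2-SVP. The path has a single stage, and its saddle point has a single imaginary frequency of 336i cm-1. At that point the reacting atoms form a ring of six atoms in the chair shape. From end to end the step comes with a reaction energy that comes to -17.1 kcal/mol in electronic energy between the minima at the two ends of the path at ωB97M-V/def2-TZVP//B3LYP-D3(BJ)/def2-SVP in the gas phase.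

How far does a continuum model move the climb? At B3LYP-D3(BJ)/def2-SVP, in electronic energy, the SMD (solvation model based on density) continuum model of acetonitrile in place of the gas phase moves the barrier, counted from the reactant at its lowest located minimum, by 0.0 kcal/mol: the two values count as about the same. At B3LYP-D3(BJ)/def2-SVP, in electronic energy, the SMD (solvation model based on density) continuum model of toluene in place of the gas phase moves the barrier, counted from the reactant at its lowest located minimum, by 0.0 kcal/mol: the two values count as about the same.

How high is the climb itself, level by level? One set of structures, the saddle point and the minima on both sides as optimised at B3LYP-D3(BJ)/def2-SVP, gives a barrier in electronic energy above the minimum at the reactant end of the path in the gas phase of 21.3 kcal/mol at B3LYP-D3(BJ)/def2-SVP, 27.5 kcal/mol at M06-2X/6-311+G(d,p), 24.7 kcal/mol at PBE0-D3(BJ)/def2-SVP, 27.3 kcal/mol at ωB97X-D/6-311+G(d,p) and 28.3 kcal/mol at ωB97M-V/def2-TZVP. The blind forecast of 26.0 kcal/mol for the barrier in electronic energy above the minimum at the reactant end of the path at ωB97M-V/def2-TZVP//B3LYP-D3(BJ)/def2-SVP in the gas phase was 2.3 kcal/mol too low.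

Next comes the geometry of the two bonds that change in the drawing. The new bond ends with C3-C5 measuring 1.55 Å at the product end of the path. The saddle point shows C3-C5 measuring 2.49 Å at the transition state. The forecast of 2.25 Å for C3-C5 was 0.24 Å too short. The bond that breaks starts with O8-C2 measuring 1.43 Å at the reactant end of the path. The saddle point shows O8-C2 measuring 2.03 Å at the transition state. The forecast of 1.95 Å for O8-C2 was 0.08 Å too short, which counts as a hit.

For the electrons, by bond order is meant the Wiberg bond order in the IAO basis, by charge the IAO charge, at B3LYP-D3(BJ)/def2-SVP. O8 starts with a charge of -0.35 e on O8 at the reactant end of the path, and the saddle point shows a charge of -0.45 e on O8 at the transition state. C2 starts with a charge of -0.03 e on C2 at the reactant end of the path, and the saddle point shows a charge of -0.15 e on C2 at the transition state.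

The saddle point carries a bond order of 0.22 for C3-C5 and a bond order of 0.36 for O8-C2. It also carries a bond order of 1.39 for C1-O8 and a bond order of 1.44 for C2-C6. Then come a bond order of 1.44 for C3-C1 and a bond order of 1.49 for C6-C5.

How far have the two bonds come? C3-C5 has covered 24% of the way to its product bond order, and O8-C2 has covered 61% of the way to its product bond order. At the transition state, C3-C5 is less advanced than O8-C2. Along the path O8-C2 changes before C3-C5. O8-C2 makes up 64% of the stretching of the two forming and breaking bonds in the imaginary mode, and C3-C5 makes up 36% of the stretching of the two forming and breaking bonds in the imaginary mode. On average the two forming and breaking bonds stand at 42% of their change in bond order at the transition state. The blind forecast that the transition state would be central holds: the transition state is central.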